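Student: How does `C[C@@H](CCO)N(N)N` fall apart into propene and a second fragment in one step, and how high is the hill?

Look at the labelled reaction, `C[C@H:5]([N:6](N)N)[CH2:4][CH2:7]O>>C[CH:5]=[CH2:4].N[N:6](N)[CH2:7]O`, and read what sits where. C5 carries a methyl group, one hydrogen, the nitrogen N6 and the methylene carbon C4. N6 itself bears two amino groups. C4 is bonded on its other side to C7, a methylene carbon that carries the hydroxyl group. In the products, `[CH2:4]=[CH:5]C` keeps C5, C4 and the methyl group, while `N[N:6](N)[CH2:7]O` keeps N6 with its two amino groups, C7 and the hydroxyl group.

Setting the two drawings side by side gives the list of changes. C7-N6 forms. C7-C4 breaks. C5-N6 breaks. C5-C4 rises to a double bond. The four reacting atoms, C4, C5, N6 and C7, make a ring of four atoms at the saddle point.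

What would one expect from the drawings alone? A forecaster who saw only the structures reasoned that a ring of four atoms gives poor orbital overlap, so the barrier should be very high, on the scale of a single bond's strength. The forecaster thought that the methyl group on C5 and the hydroxyl group on C7 would help only slightly. For the geometry, the forecaster argued that the hydroxyl oxygen on C7 should assist the breaking of C7-C4. It reasoned that the nitrogen with its two amino groups would be slow to bind a carbon that is only beginning to flatten, so the new bond should remain long. The forecaster concluded that the breaking C7-C4 bond would be further along than the forming C7-N6 bond.

Now the picture at the saddle point. The calculation gives 2.09 Å for C7-N6 and 2.59 Å for C7-C4 and 1.57 Å for C5-N6 at the transition state. On the forming bond: the forecast of 2.20 Å for C7-N6 was 0.11 Å too long, which counts as a hit. On the breaking carbon-carbon bond: the forecast of 2.00 Å for C7-C4 was 0.59 Å too short.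

Lengths alone do not tell how far a bond has changed, and for that we turn to bond orders; by bond order is meant the Wiberg bond order in the IAO basis, by charge the IAO charge, at B3LYP-D3(BJ)/def2-SVP on the data set's geometries. The calculation finds C7-N6 with a bond order of 0.38 at the transition state and C7-C4 with a bond order of 0.39. On how far each has come: C7-N6 stands at 39% of its change in bond order, and C7-C4 stands at 62% of its change in bond order. On these two bonds: the blind forecast that C7-C4 would be further along than C7-N6 at the transition state holds: at the transition state, C7-N6 is less advanced than C7-C4.

What about the bond from C5 to the nitrogen? Here C5-N6 stands at 16% of its change in bond order at the transition state, and at the transition state, C5-N6 is less advanced than C7-C4. The bond between C5 and C4 appears as C5-C4 with a bond order of 1.13 at the transition state. Where does the electron density of the opened carbon-carbon bond sit? The calculation puts a charge of -0.58 e on C4 and a charge of -0.01 e on C7. Over the whole ring, the three forming and breaking bonds have made 39% of their change in bond order on average, and the transition state is early.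

Only now the energies, and a word on how they are counted: energies are given in electronic energy at B3LYP-D3/TZVP in the gas phase, unless something else is named, and a barrier is counted from the reactant as the data set optimised it on its own. The RGD1 data set reports no path followed from this saddle point at a DFT level; it assigned the saddle point to this reaction with a trained classifier; the energies, at B3LYP-D3/TZVP, are the set's own, and the bond orders and charges are ours, at B3LYP-D3(BJ)/def2-SVP on the set's geometries.

For the forward step the calculation gives a barrier of 88.5 kcal/mol in electronic energy at B3LYP-D3/TZVP in the gas phase (above the reactant as the data set optimised it on its own). On the height of the hill: the blind forecast of 60.0 kcal/mol for the barrier in electronic energy at B3LYP-D3/TZVP in the gas phase (above the reactant as the data set optimised it on its own) was 28.5 kcal/mol too low. Comparing the two sides, the calculation gives a reaction energy in electronic energy at B3LYP-D3/TZVP in the gas phase (between the molecules of the two sides, each as the data set optimised it on its own) that comes to 14.3 kcal/mol. For the way back, from propene and its partner, it gives a reverse barrier in electronic energy at B3LYP-D3/TZVP in the gas phase (above the separate products, each as the data set optimised it on its own) that comes to 74.2 kcal/mol.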